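In `COC(=O)[C:8]1=[C:2](C(C)C)[N:6](C)[C:10](=[O:7])[C:1]1=[O:5]>>COC(=O)[C:8](/[C:2](C(C)C)=[N:6]/C)=[C:1]=[O:5].[C-:10]#[O+:7]`, a methyl group sits on N6, an isopropyl group on C2 and a methyl ester group on C8, and two ring carbonyl groups stand side by side at C10 and C1. The step drawn here, read from left to right, is a loss of carbon monoxide from a pyrrole-2,3-dione to an imidoylketene. The reactant `COC(=O)[C:8]1=[C:2](C(C)C)[N:6](C)[C:10](=[O:7])[C:1]1=[O:5]` has a five-membered ring made up of N6, C2, C8, C1 and C10, and the one carbon-carbon double bond of this ring joins C8 to C2. C10 is bonded to N6, to C1 and to O7, which makes it the carbonyl carbon of a cyclic amide. C1 is bonded to C8, to C10 and to O5, which makes it a ketone carbon. N6 has three single bonds, to C2, to C10 and to its methyl group. Two bonds break, N6-C10 and C10-C1. These are the two ring bonds of C10, so the ring opens and C10 departs with O7 as carbon monoxide, `[C-:10]#[O+:7]`, in which C10-O7 rises to a triple bond. In the open chain that remains, N6-C2 rises to a double bond, C1-C8 rises to a double bond and C8-C2 drops to a single bond. The product `COC(=O)[C:8](/[C:2](C(C)C)=[N:6]/C)=[C:1]=[O:5]` thus holds two new groupings: a ketene, in which C8 is double-bonded to C1 and C1 to O5, and an imine, in which N6 bears its methyl group and is double-bonded to C2. C8 now bears the ester group and C2, and C2 bears the isopropyl group.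

Gas phase, electronic energies, barriers from the reactant at its lowest located minimum; the geometries come from B3LYP-D3(BJ)/def2-SVP. The barrier of this step: 49.7 kcal/mol at B3LYP-D3(BJ)/def2-SVP; 46.6 kcal/mol at ωB97M-V/def2-TZVP; the move, -3.1 kcal/mol. In its class, 125 steps computed alike, the same change comes to -2.7 kcal/mol in the median and to between -3.6 kcal/mol and -1.7 kcal/mol in eight of ten: this step lies inside that span. Add the class's median to a barrier at B3LYP-D3(BJ)/def2-SVP: in eight of ten or more of these steps the sum lay within 1.0 kcal/mol of the barrier at ωB97M-V/def2-TZVP; on a next step of the class allow for as much. For this step the sum is 47.0 kcal/mol and the barrier at ωB97M-V/def2-TZVP 46.6 kcal/mol: 0.4 kcal/mol apart, within the allowance; taken as it is, the barrier at B3LYP-D3(BJ)/def2-SVP misses that at ωB97M-V/def2-TZVP by 3.1 kcal/mol; this step is one of the 125 steps counted.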